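What bonds change in the step `CO[B:1](OC)[CH2:2][C:8](c1cccnc1)=[O:5]>>CO[B:1](OC)[O:5][C:8](c1cccnc1)=[CH2:2]`, and what barrier does the calculation give for it?

B1-O5 has to be made and B1-C2 has to be broken, while C2-C8 rises to a double bond and C8-O5 drops to a single bond. The step drawn here, read from left to right, is a 1,3-shift of boron from carbon to oxygen in an alpha-boryl ketone.

In the reactant, B1 is a three-coordinate boron atom. It bears two methoxy groups, each joined through its oxygen, and the methylene carbon C2. C2 carries two hydrogens and links B1 to the carbonyl carbon C8. C8 holds O5 by a double bond and carries a pyridine ring, six-membered with one ring nitrogen. That ring is attached to C8 through a ring carbon separated from the nitrogen by one further ring carbon. O5 is terminal in the reactant, and its sole bond is the one to C8. The reacting atoms run as an open chain: B1, C2, C8, O5, with boron at one end and oxygen at the other. The two methoxy groups stay on B1 and the pyridine ring stays on C8 throughout the step.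

In the product, the new B1-O5 bond gives boron three oxygen neighbours: O5 and the two methoxy oxygens. O5 now links B1 to C8. The new double bond between C2 and C8 makes C2 a terminal methylene end carrying its two hydrogens, and C8 bears C2, O5 and the pyridine ring.

Gas phase, electronic energies, barriers from the reactant at its lowest located minimum; the geometries come from B3LYP-D3(BJ)/def2-SVP. +1.0 kcal/mol: by so much this step's barrier moves from B3LYP/def2-SVP, 27.9 kcal/mol, to B3LYP-D3(BJ)/def2-SVP, 28.9 kcal/mol. The class's own record, 64 steps computed alike: a median move of +0.9 kcal/mol, eight of ten from +0.1 kcal/mol to +1.4 kcal/mol: this step lies inside that span. For a next step of this class computed alike: add the class's median to the barrier at B3LYP/def2-SVP and allow for 0.8 kcal/mol: in eight of ten or more of these steps the sum lay that near the barrier at B3LYP-D3(BJ)/def2-SVP. On this step itself 27.9 kcal/mol with the median added gives 28.8 kcal/mol, 0.1 kcal/mol from the 28.9 kcal/mol at B3LYP-D3(BJ)/def2-SVP: within that allowance; without the median added the miss is 1.0 kcal/mol; this step is itself among the 64 steps counted.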